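`[H]/N=[C:1](\[N:9]=[CH:4]/C)[N:2](C)N`

The bonds that change lie among four atoms, C1, N2, C4 and N9, and at the saddle point these reacting atoms form a ring of four. Before any number is worth asking for, what does the step itself do? The open-chain reactant `[H]/N=[C:1](\[N:9]=[CH:4]/C)[N:2](C)N` carries on C1 both the amine nitrogen N2, which bears a methyl group and an amino group, and the imine nitrogen N9, which is drawn with a double bond to C4. In the product `[H]/N=[C:1]1\[N-:9][C@@H:4](C)[N@@+:2]1(C)N` the new bond N2-C4 forms. In the same step C4-N9 drops to a single bond. N2 then holds four substituents and is drawn with a positive formal charge, while N9 is drawn with a negative one.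

What has to be fixed before a barrier means anything? The convention comes in here: barriers are counted from the minimum at the reactant end of the path; unless something else is named they are given in electronic energy, in the gas phase, at B3LYP-D3(BJ)/def2-SVP. The saddle point and the minima on both sides of it were optimised at that level; every other level is a single point on those structures. How high is the climb there, and what does each of the other levels make of it? The calculation gives a barrier of 42.6 kcal/mol in electronic energy above the minimum at the reactant end of the path at B3LYP-D3(BJ)/def2-SVP in the gas phase. With the dispersion term left out, it gives a barrier of 43.7 kcal/mol in electronic energy above the minimum at the reactant end of the path at B3LYP/def2-SVP//B3LYP-D3(BJ)/def2-SVP in the gas phase. Next comes a barrier of 43.2 kcal/mol in electronic energy above the minimum at the reactant end of the path at M06-2X/def2-TZVP//B3LYP-D3(BJ)/def2-SVP in the gas phase. The remaining level yields a barrier of 42.1 kcal/mol in electronic energy above the minimum at the reactant end of the path at ωB97M-V/def2-TZVP//B3LYP-D3(BJ)/def2-SVP in the gas phase.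

What does the closed product cost against the open chain? At the geometry's own level the calculation gives a 33.0 kcal/mol reaction energy in electronic energy between the minima at the two ends of the path at B3LYP-D3(BJ)/def2-SVP in the gas phase. The same question put to the other three levels brings a 34.4 kcal/mol reaction energy in electronic energy between the minima at the two ends of the path at B3LYP/def2-SVP//B3LYP-D3(BJ)/def2-SVP in the gas phase, then a 28.7 kcal/mol reaction energy in electronic energy between the minima at the two ends of the path at M06-2X/def2-TZVP//B3LYP-D3(BJ)/def2-SVP in the gas phase. The answer from the remaining level is a 28.5 kcal/mol reaction energy in electronic energy between the minima at the two ends of the path at ωB97M-V/def2-TZVP//B3LYP-D3(BJ)/def2-SVP in the gas phase.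

How much does the barrier move from level to level? As for the dispersion term, at B3LYP-D3(BJ)/def2-SVP, in electronic energy, the D3(BJ) dispersion term lowers the barrier, counted from the minimum at the reactant end of the path, by 1.1 kcal/mol. Set against B3LYP-D3(BJ)/def2-SVP, M06-2X/def2-TZVP//B3LYP-D3(BJ)/def2-SVP moves the barrier, counted from the minimum at the reactant end of the path, by 0.6 kcal/mol, which counts as about the same, both in electronic energy in the gas phase. Set against B3LYP-D3(BJ)/def2-SVP, ωB97M-V/def2-TZVP//B3LYP-D3(BJ)/def2-SVP moves the barrier, counted from the minimum at the reactant end of the path, by 0.6 kcal/mol, which counts as about the same, both in electronic energy in the gas phase.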